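In `CC(=O)[N-:1][N+:7](C)=[CH2:3]`, an acetyl group sits on N1, a methyl group sits on N7, and C3 is a methylene end. The two alkynes, `C[C:6]#[CH:9]` and `OC[C:6]#[CH:9]`, each carry a hydrogen on the terminal carbon C9, and they differ in the group on the internal carbon C6: methyl in one member, hydroxymethyl in the other. The methyl member runs as `CC(=O)[N-:1][N+:7](C)=[CH2:3].C[C:6]#[CH:9]>>CC(=O)[N:1]1[N:7](C)[CH2:3][CH:9]=[C:6]1C`, and the hydroxymethyl member joins the same atoms. In both, C3 bonds to C9 and N1 bonds to C6, and the product holds a five-membered ring. The varied group therefore stands on an atom that gains a bond, with the hydroxyl oxygen one carbon removed from C6.

The forecaster reasoned that the hydroxyl oxygen would withdraw electrons inductively. That pull should lower the empty orbital of the alkyne and make C6 more electrophilic, which would suit attack by the nitrogen end. A second gain would come from the hydroxyl hydrogen, which could reach the acetyl oxygen across the forming N1-C6 bond. The forecaster argued that a methyl group could not provide that contact. The forecaster concluded that the hydroxymethyl member should have the lower barrier, and it guessed a figure for the gap.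

The level is ωB97M-V/def2-TZVP//B3LYP-D3(BJ)/def2-SVP in the gas phase and the energies are given in electronic energy, unless something else is named; a barrier is counted from the separated molecules. The blind forecast that the hydroxymethyl member would have the lower barrier holds: the barrier in electronic energy above the separated molecules at ωB97M-V/def2-TZVP//B3LYP-D3(BJ)/def2-SVP in the gas phase for the hydroxymethyl member, 9.2 kcal/mol, is lower than that for the methyl member, 14.0 kcal/mol. On the size of the gap, the blind forecast of 1.5 kcal/mol for the gap by which the hydroxymethyl member would lie below the other, both barriers taken in electronic energy above the separated molecules at ωB97M-V/def2-TZVP//B3LYP-D3(BJ)/def2-SVP in the gas phase, came out 3.3 kcal/mol too small. In the calculation, the barrier in electronic energy above the separated molecules at ωB97M-V/def2-TZVP//B3LYP-D3(BJ)/def2-SVP in the gas phase of the hydroxymethyl member lies 4.8 kcal/mol below that of the methyl member.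

The new bonds to examine at each saddle point are C3-C9 and N1-C6. Bond orders are Wiberg bond orders in the IAO basis and charges are IAO charges, at B3LYP-D3(BJ)/def2-SVP. The transition state is early in both members. The two forming bonds have made 26% of their change in bond order on average at the transition state of the methyl member, while the two forming bonds have made 21% of their change in bond order on average at the transition state of the hydroxymethyl member. The evenness of the two bond changes appears as a synchronicity of 0.73 at the transition state of the methyl member and a synchronicity of 0.78 at the transition state of the hydroxymethyl member. The nitrogen end of the N1-C6 bond offers a contrast in charge: the charge on N1 at the transition state of the methyl member, -0.35 e, is more negative than that at the transition state of the hydroxymethyl member, -0.32 e. Among the carbons, the two members are about the same in the charge on C3, the charge on C9 and the charge on C6, all at the transition state. The step ends in the ring product, and the reaction energy in electronic energy between the separate, relaxed molecules of the two sides at ωB97M-V/def2-TZVP//B3LYP-D3(BJ)/def2-SVP in the gas phase for the hydroxymethyl member, -68.9 kcal/mol, is lower than that for the methyl member, -62.7 kcal/mol. For the level of the geometries, the barrier in electronic energy above the separated molecules at B3LYP-D3(BJ)/def2-SVP in the gas phase for the hydroxymethyl member, 3.0 kcal/mol, is lower than that for the methyl member, 8.8 kcal/mol.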